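I begin with what is drawn: `c1cccc2c1NC(C(CCC=C)(CC[CH:8]=[CH2:2])[C@@H]2OC)=O.Fc1ccc(cc1)[C:3]#[N+:9][O-:5]>>C([C@H:8]1[CH2:2][C:3](=[N:9][O:5]1)c1ccc(F)cc1)C[C@]1(CCC=C)C(Nc2ccccc2[C@H]1OC)=O`. On the left I see a six-membered lactam ring fused to a benzene ring. One ring carbon bears a methoxy group. Its neighbour bears two four-carbon arms, and each arm ends in a terminal alkene. Only one arm carries labels. Its terminal carbon is C2 and its inner alkene carbon is C8. The partner is the fluorophenyl nitrile oxide, with the chain C3, N9, O5 and the aryl ring on C3. As drawn, the step is a cycloaddition of a nitrile oxide to a terminal alkene. I commit to the drawn changes. C2-C3 is a new bond. C8-O5 is a new bond. C2-C8 becomes a single bond, and C3-N9 becomes a double bond. The product holds a new five-membered ring.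

Before any number I take the forecast. The forecaster was given the drawings, the bonds that change, the method and the questions, and no number. The forecaster reasoned that the carbon-carbon bond should be the shorter of the two at the saddle point. It reasoned that the dipole carbon must bend and rehybridise and that the terminal alkene carbon is open to attack. The forecaster thought oxygen a looser partner. It judged the alkyl-bearing carbon the harder one to reach, so the carbon-oxygen bond should stay noticeably longer. The forecaster expected the lactam and the methoxy group to act on the barrier only through contacts, since they lie several bonds away. The fluorine should matter little. The forecaster reasoned that the aryl ring should bind to the lactam while the partners sit together. It argued that this binding would be partly lost at the reactive alkene arm, so the barrier should come out raised.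

Now I go to the calculation. OrbMol v2 (a neural network potential) yielded the energies and geometries. The potential approximates ωB97M-V with def2-TZVPD. Energies and geometries both include a correction from a small network taught on like steps at the potential's target DFT level. Barriers are counted from the complex of both partners, in gas-phase electronic energy.

How high is the step? I get a 20.1 kcal/mol barrier. The blind forecast of 14.0 kcal/mol for the barrier ended up 6.1 kcal/mol too low. Next comes a -44.6 kcal/mol reaction energy, from one end of the path to the other. Just one starting conformer and arrangement of the partners was followed.

I turn to the bonds. GFN2-xTB supplied the Wiberg bond orders and the charges. The two new bonds show a bond order of 0.26 for C2-C3 in the transition state and a bond order of 0.18 for C8-O5. In the alkene and the dipole I note a bond order of 1.69 for C2-C8, a bond order of 2.07 for C3-N9 and a bond order of 1.37 for N9-O5.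

Now the charge on each partner. The substrate has given up electron density at the saddle point, and the fluorophenyl nitrile oxide has taken up electron density at the transition state.

Distances remain. The product has C2-C3 of length 1.50 Å at the end of the path and a C8-O5 distance of 1.45 Å in the path's last minimum. I look at the saddle point itself, which has C2-C3 at 2.16 Å at the saddle point. The forecast of 2.25 Å for C2-C3 lay 0.09 Å too long. The same picture gives a C8-O5 length of 2.31 Å in the transition structure. The forecast of 2.45 Å for C8-O5 ended up 0.14 Å too long.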